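Could you walk me through what happens when this azimine meets this alkyne, one atom at a time?

Gladly. We start at the reactant end of the path, with every bond as drawn on the left of this reaction: `CC[N-:6]/[N+:8](C)=[N:4]/C.FC[C:5]#[CH:7]>>CC[N:6]1[N:8](C)[N:4](C)[CH:7]=[C:5]1CF`.

Read the left side slowly. The azimine is a chain of three nitrogens: N6, N8 and N4. N6 carries an ethyl group and the formal negative charge. N8, in the middle, carries a methyl group and the formal positive charge. N4 carries a methyl group as well and is joined to N8 by a double bond, while N6-N8 is drawn single. The alkyne has two carbons in its triple bond: C7 bears a hydrogen, and C5 bears the fluoromethyl group.

Now read the right side. Each end of the nitrogen chain is tied to a carbon of the alkyne. N4-C7 forms. N6-C5 forms. These two new bonds close a five-membered ring of N6, N8, N4, C7 and C5. N4-N8 drops to a single bond. C7-C5, a triple bond on the left, is a double bond on the right. The drawn product has no formal charges left, and each of the three nitrogens has three single bonds.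

The step drawn here, read from left to right, is a 1,3-dipolar cycloaddition of an azimine to an alkyne.

Two conventions come in here, and you will need them for the numbers ahead. The level is B3LYP-D3(BJ)/def2-SVP in the gas phase and the energies are given in electronic energy, unless something else is named; a barrier is counted from the complex of the two partners. Likewise, the charges are IAO charges and the bond orders are of Wiberg's kind, in the IAO basis.

Now look at the atoms that are to be joined, N4 with C7 and N6 with C5: at 25% of the stretch of the path in which the bonds change the electronic energy at B3LYP-D3(BJ)/def2-SVP in the gas phase is 11.4 kcal/mol above the complex of the two partners, with N4-C7 at 2.30 Å (bond order 0.17), N6-C5 at 2.49 Å (0.12).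

Where does the transition state lie? The transition state lies at 43% of the stretch of the path in which the bonds change.

How far have the bond changes come there? Judged by how far the bond changes have come at the transition state, 30% on average (under 40% early, over 60% late), the transition state is early; the per cent of the stretch says where it lies on the way, which is another measure.

And how high is that saddle point? The climb comes out as a 13.7 kcal/mol barrier in electronic energy above the complex of the two partners at B3LYP-D3(BJ)/def2-SVP in the gas phase. Beside that figure stands a 16.4 kcal/mol barrier in electronic energy above the complex of the two partners at ωB97M-V/def2-TZVP//B3LYP-D3(BJ)/def2-SVP in the gas phase.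

The path runs in one stage.

Keep your eye on the two pairs of atoms, N4 with C7 and N6 with C5, on the other side of the saddle point: at 100% of the stretch of the path in which the bonds change the electronic energy at B3LYP-D3(BJ)/def2-SVP in the gas phase is 29.9 kcal/mol below the complex of the two partners, with N4-C7 at 1.43 Å (bond order 1.07), N6-C5 at 1.60 Å (0.94).

One caution: the point at 100% of that stretch is not the path's end: its energy stands 17.4 kcal/mol above the minimum at the product end of the path. The whole step comes to a reaction energy of -47.3 kcal/mol in electronic energy between the minima at the two ends of the path at B3LYP-D3(BJ)/def2-SVP in the gas phase.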